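How high is the barrier of this step at each of several levels of theory, with one set of optimised structures throughout?

Read the groups off the structures in `[CH:3]#[N+:7][NH-:6].C1C[CH:5]=[C:4](C2OCCO2)C1>>C1C[C@H:5]2[CH:3]=[N:7][NH:6][C@@:4]2(C2OCCO2)C1`: C4 of the cyclopentene ring bears the dioxolane ring, joined through the carbon between that ring's two oxygens; C5 next to it bears a hydrogen; C3 at one end of the other partner bears a hydrogen; and N6 at its other end bears a hydrogen as well. N7 between them bears no hydrogen and carries the formal positive charge, while N6 carries the formal negative charge. C3-C5 and N6-C4 are the two bonds that form, C5-C4 drops to a single bond, and C3-N7 is drawn triple on the left and double on the right. The new ring of the product holds five atoms, C3, N7, N6, C4 and C5, and it shares C5-C4 with the carbocycle. At the saddle point the reacting atoms form a ring of five atoms. The step drawn here, read from left to right, is a 1,3-dipolar cycloaddition of a nitrile imine to an alkene.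

The saddle point and the minima on both sides were optimised at B3LYP-D3(BJ)/def2-SVP in gas phase, and every other level here is a single point on those structures. What barrier does each level give? What reaction energy goes with it? By how much does each single point differ from the level of the optimisation?

Here the level is B3LYP-D3(BJ)/def2-SVP in the gas phase, energies are told in electronic energy and a barrier is measured from the separated molecules, save where something else is named. On that footing the step has a barrier that comes to 2.6 kcal/mol above the separated molecules, in electronic energy at B3LYP-D3(BJ)/def2-SVP in the gas phase. A single point with another functional on the same basis set yields a barrier that comes to 5.7 kcal/mol above the separated molecules, in electronic energy at ωB97X-D/def2-SVP//B3LYP-D3(BJ)/def2-SVP in the gas phase. Turning to the other basis set, one single point yields a barrier that comes to 9.7 kcal/mol above the separated molecules, in electronic energy at B3LYP/6-31G(d)//B3LYP-D3(BJ)/def2-SVP in the gas phase. The remaining single point yields a barrier that comes to 1.9 kcal/mol above the separated molecules, in electronic energy at B3LYP-D3(BJ)/6-31G(d)//B3LYP-D3(BJ)/def2-SVP in the gas phase, and also a barrier that comes to 10.4 kcal/mol above the complex of the two partners, in electronic energy at B3LYP-D3(BJ)/6-31G(d)//B3LYP-D3(BJ)/def2-SVP in the gas phase. One caution: in a basis of this size each partner borrows the other's basis functions once the two are close, which lowers the complex and the transition state by a few kcal/mol against the separated molecules (basis-set superposition).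

Now the reaction energies, in the same order of levels. The optimised structures give a reaction energy that comes to -67.6 kcal/mol between the separate, relaxed molecules of the two sides, in electronic energy at B3LYP-D3(BJ)/def2-SVP in the gas phase. The next single point yields a reaction energy that comes to -76.2 kcal/mol between the separate, relaxed molecules of the two sides, in electronic energy at ωB97X-D/def2-SVP//B3LYP-D3(BJ)/def2-SVP in the gas phase. Then comes a reaction energy that comes to -60.6 kcal/mol between the separate, relaxed molecules of the two sides, in electronic energy at B3LYP/6-31G(d)//B3LYP-D3(BJ)/def2-SVP in the gas phase. The remaining single point yields a reaction energy that comes to -68.1 kcal/mol between the separate, relaxed molecules of the two sides, in electronic energy at B3LYP-D3(BJ)/6-31G(d)//B3LYP-D3(BJ)/def2-SVP in the gas phase.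

What remains is the difference of each barrier from the level of the optimisation, again in that order. With B3LYP-D3(BJ)/def2-SVP as the reference, ωB97X-D/def2-SVP//B3LYP-D3(BJ)/def2-SVP gives a barrier, counted from the separated molecules, that is 3.1 kcal/mol higher, in electronic energy in the gas phase. For the next single point, with B3LYP-D3(BJ)/def2-SVP as the reference, B3LYP/6-31G(d)//B3LYP-D3(BJ)/def2-SVP gives a barrier, counted from the separated molecules, that is 7.1 kcal/mol higher, in electronic energy in the gas phase. And for the remaining one, with B3LYP-D3(BJ)/def2-SVP as the reference, B3LYP-D3(BJ)/6-31G(d)//B3LYP-D3(BJ)/def2-SVP moves the barrier, counted from the separated molecules, by no more than 0.7 kcal/mol, in electronic energy in the gas phase: the two values count as about the same. Outside that comparison, ωB97M-V/def2-TZVP, which benchmarks usually find more accurate, gives this step a reaction energy of -72.3 kcal/mol on the same geometries. ωB97M-V/def2-TZVP also gives this step a barrier of 6.6 kcal/mol above the separated molecules, though there it is not clearly the better level.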